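What exactly comes apart in `COC(=O)[C@@:3]12[C@](C)(C=O)C[C@@H:8]([CH:7]=[N:9]1)[N:4]=[N:6]2>>COC(=O)[C:3]1=[N:9][CH:7]=[CH:8]C[C@@]1(C)C=O.[N:4]#[N:6]`, and what stands on each side of the arrow?

Start at the two carbons that lose a nitrogen. C3 carries a methyl ester group and is bonded to N6, to N9 and to a ring carbon that bears a methyl group and a formyl group. C8 carries one hydrogen and is bonded to N4, to C7 and to a methylene, and that methylene is also bonded to the carbon with the methyl and formyl groups.

As drawn, from left to right, this step is a retro-Diels-Alder loss of dinitrogen from the bicyclic adduct of an azine and an alkene.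

The reactant, `COC(=O)[C@:3]12[N:9]=[CH:7][C@H:8](C[C@@]1(C)C=O)[N:4]=[N:6]2`, is a bicycle with C3 and C8 as its bridgeheads. Three bridges of two atoms each join them: N6 and N4, double-bonded to each other; N9 and C7, double-bonded to each other; and the methylene with its substituted neighbour. Any two of the bridges make up a six-membered ring. On the other side stand two molecules. One is dinitrogen, `[N:4]#[N:6]`, made of N4 and N6. The other is `COC(=O)[C:3]1=[N:9][CH:7]=[CH:8]C[C@@]1(C)C=O`, a single six-membered ring with one nitrogen in it. Its ring atoms are C3, N9, C7, C8, the methylene and the substituted carbon. Two bonds break: C3-N6 and N4-C8. No bond joins two atoms that were apart in the reactant. The remaining changes lie in bonds that are already there. C3-N9 rises to a double bond. C8-C7 rises to a double bond. C7-N9 drops to a single bond. N4-N6, a double bond in the reactant, is a triple bond in dinitrogen.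

Reaction energies are differences between the separate, relaxed molecules of the two sides; electronic energies in the gas phase are used throughout; one set of geometries, optimised at B3LYP-D3(BJ)/def2-SVP, serves both levels. The reaction energy of this step is -34.6 kcal/mol at B3LYP-D3(BJ)/def2-SVP, -36.6 kcal/mol at ωB97M-V/def2-TZVP; the shift is -2.0 kcal/mol. Within the class, over 538 counted steps, the median shift is -3.1 kcal/mol, with eight of ten between -3.6 kcal/mol and -2.4 kcal/mol; this step is among those counted and lies over that span. On a further step of the class, the reaction energy at ωB97M-V/def2-TZVP is estimated as the one at B3LYP-D3(BJ)/def2-SVP less 3.1 kcal/mol, allowing 0.7 kcal/mol (how far the span above reaches from its median); what the margin covers is the shift's spread among the counted steps, not the error of either level. Worked on this step, -34.6 kcal/mol less 3.1 kcal/mol makes -37.7 kcal/mol; at ωB97M-V/def2-TZVP the calculation gives -36.6 kcal/mol; the difference, 1.1 kcal/mol, is outside the margin.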